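Notes on this pair, ethylthio member then cyclopropyl member: `COC(=O)C[C:4]#[N+:5][S-:6].CCS[CH:3]=[CH2:8]>>CCS[C@@H:3]1[C:4](CC(=O)OC)=[N:5][S:6][CH2:8]1` and `COC(=O)C[C:4]#[N+:5][S-:6].C1CC1[CH:3]=[CH2:8]>>COC(=O)C[C:4]1=[N:5][S:6][CH2:8][C@@H:3]1C1CC1`. One class holds both reactions shown: taken from left to right as drawn, either one is a 1,3-dipolar cycloaddition of a nitrile sulfide to an alkene.

One swap separates them: the group on C3 is ethylthio in the ethylthio member and cyclopropyl in the cyclopropyl member. Left-hand side, each member: two separate molecules. One is the nitrile sulfide, with C4 triple-bonded to N5, a formal plus on N5, a formal minus on S6, and a methyl ester arm joined through a methylene to C4. The other is the alkene, C3 double-bonded to C8, with C8 a bare methylene end and C3 carrying the group. Right-hand side, each member: one molecule, a five-membered ring of C3, C4, N5, S6 and C8, with no formal charges left. Two bonds are new: C4-C3 and S6-C8. No bond is gone outright. C3-C8 drops to a single bond, and C4-N5 drops from triple to double. The changed group sits directly on C3, an atom whose bonds change, on each side: on the alkene carbon at left, on the ring carbon bonded to C4 and C8 at right. In the ethylthio member sulfur is the atom attached to C3; in the cyclopropyl member it is a carbon of the three-membered ring.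

The reaction energies compared are electronic ones, from the single level B3LYP-D3(BJ)/def2-SVP; reaction energies are ranked with their signs, the more negative being the lower, and not ranked at 1.0 kcal/mol or less apart; right-hand side less left-hand side, taken between the separate, relaxed molecules of the two sides: that is either member's reaction energy; the four numbers rest on the structures optimised in the gas phase. The ethylthio member's reaction energy in the gas phase amounts to -48.8 kcal/mol, the cyclopropyl member's to -47.7 kcal/mol, so that the ethylthio member lies 1.1 kcal/mol lower. In a conductor-like polarizable continuum model of acetonitrile the reaction energy of the ethylthio member is -44.2 kcal/mol and that of the cyclopropyl member -43.6 kcal/mol; neither is named as the lower, since 0.6 kcal/mol is too close to call. The cyclopropyl member's reaction energy less the ethylthio member's equals the energy of an exchange on paper, in which the cyclopropyl member's reaction runs forwards and the ethylthio member's backwards. From the gas phase to the conductor-like model of acetonitrile, +4.6 kcal/mol is the shift of the ethylthio member's reaction energy and +4.1 kcal/mol that of the cyclopropyl member's; the difference was +1.1 kcal/mol and becomes +0.6 kcal/mol: a change of 0.5 kcal/mol. In this class, where 1,131 pairs of 621 reactions are counted, a pair's difference changes by a median of 0.8 kcal/mol, against 2.7 kcal/mol for a reaction energy alone, both as sizes; in eight pairs out of ten the change is 1.6 kcal/mol or less; ranking is possible in the gas phase for 879 pairs: in the conductor-like model of acetonitrile the ranking comes out the same in 811, opposite in 2, too close to call in 66; that count includes this pair. If the pair is a new one of this class, take the difference as it stands in the gas phase and use that value in the conductor-like model of acetonitrile: eight pairs out of ten stay within 1.6 kcal/mol; of the 879 ranked pairs the ranking survives in 811; single reaction energies are shifted at least twice as much, 2.7 kcal/mol against 0.8 kcal/mol in the median; what is measured is the change of medium, not the error of the continuum model. Held against that rule, this pair's difference changes by 0.5 kcal/mol, within the rule's 1.6 kcal/mol; and a ranking is possible in the gas phase (the ethylthio member lower) but not in the conductor-like model of acetonitrile.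

How often such an estimate holds was counted on some computed cases of the class; for further cases it may hold less often.

On the same geometries the more reliable ωB97M-V/def2-TZVP gives gas-phase reaction energies of -54.7 kcal/mol for the ethylthio member and -54.8 kcal/mol for the cyclopropyl member. By those values the two reaction energies are too close to rank.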